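Which bonds have to be made and broken in `CO[C:2]1=[CH:9][C:1](=O)[C@H:6]1C(F)F>>CO/[C:2]([CH:9]=[C:1]=O)=[CH:6]\C(F)F`? C1-C6 breaks, and the making happens between atoms already joined: C1-C9 and C2-C6 each rise to a double bond, while C9-C2 drops to a single bond. As drawn, from left to right, this step is an electrocyclic ring opening of a cyclobutenone to a vinylketene. What do you have on the left? The reactant is a four-membered ring, a cyclic ketone with one carbon-carbon double bond in the ring. Now walk it by label. C1 carries the carbonyl oxygen, C9 carries a hydrogen and is double-bonded to C2, and C2 carries a methoxy group. C6 carries a hydrogen and a difluoromethyl group, and it is the stereocentre of the reactant. And on the right? You have an open chain with a ketene at one end: C1 is double-bonded to its oxygen and to C9, two double bonds in a row. At the other end of the chain, C6 is an alkene carbon holding a hydrogen and the difluoromethyl group, and the stereocentre of the reactant is gone. C2 is the other carbon of that alkene, and it holds the methoxy group and C9.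

The geometries come from B3LYP-D3(BJ)/def2-SVP and stay the same at both levels; all energies are electronic energies in the gas phase; a reaction energy is the difference between the reactant and the product, each at its lowest located minimum. From B3LYP-D3(BJ)/def2-SVP to B3LYP-D3(BJ)/def2-TZVP this step's reaction energy goes from 4.5 kcal/mol to 2.0 kcal/mol: the reaction energy shifts by -2.5 kcal/mol. Among the 919 steps counted for this class, the median shift is -1.8 kcal/mol and eight of ten fall between -2.9 kcal/mol and -0.7 kcal/mol; this step, one of those counted, lies inside that span. For a further step in this class, the class's rule gives that step's reaction energy at B3LYP-D3(BJ)/def2-TZVP as the one at B3LYP-D3(BJ)/def2-SVP less 1.8 kcal/mol, allowing 1.1 kcal/mol, that span's farthest reach from its median; the margin is on the shift between the two levels alone, not on how accurate either level is. Applied to this step, the rule turns 4.5 kcal/mol into 2.7 kcal/mol (less 1.8 kcal/mol); the value computed at B3LYP-D3(BJ)/def2-TZVP is 2.0 kcal/mol; the difference, 0.7 kcal/mol, is inside the margin.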